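Before any number is asked for, what do the drawn structures alone say? The first partner, `CC(=O)[C:5]#[N+:9][O-:8]`, carries an acetyl group on C5; C5 is triply bonded to N9, which bears a formal positive charge, and N9 is bonded to O8, which bears a formal negative charge. The second partner, `C[C:3](CO)=[CH2:7]`, is an alkene. Its carbon C3 holds a methyl group and a hydroxymethyl group, while C7 is a plain methylene end. The product, `CC(=O)[C:5]1=[N:9][O:8][CH2:7][C@@:3]1(C)CO`, is a ring of five atoms as drawn, made of C5, N9, O8, C7 and C3.

Which bonds have to change to get there? C5-C3 forms and O8-C7 forms. C5-N9 drops to a double bond, and C3-C7 drops to a single bond. C3 ends as a carbon with four different carbon or ring neighbours, and the acetyl group stays on C5. At the saddle point the reacting atoms form a ring of five atoms.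

That leaves several things open which the drawing does not settle. How high is the barrier? Where on the path does the transition state lie? How far have the two new bonds come at given places on the way? Does anything interrupt the path between the two ends?

To speak of energies a convention has to be fixed: what follows is electronic energy at B3LYP-D3(BJ)/def2-SVP in the gas phase wherever nothing else is named, with each barrier counted from the complex of the two partners. To speak of bond orders another is needed: the charges are IAO charges and the bond orders are of Wiberg's kind, in the IAO basis.

What has to be known of the course as a whole is whether it is broken into parts, and the computed answer is that the path has a single stage.

Now to the climb. The things to look at are the two gaps between the partners, from C5 to C3 and from O8 to C7, and the energy that goes with them. In the calculation, at 25% of the stretch of the path in which the bonds change the electronic energy at B3LYP-D3(BJ)/def2-SVP in the gas phase is 14.8 kcal/mol above the complex of the two partners, with C5-C3 at 2.38 Å (bond order 0.20), O8-C7 at 2.41 Å (0.16).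

Where is the top? Along the computed path, the transition state lies at 30% of the stretch of the path in which the bonds change. How is that position to be judged? Here judged by how far the bond changes have come, the transition state is early. The height of the saddle point is a 15.1 kcal/mol barrier in electronic energy above the complex of the two partners at B3LYP-D3(BJ)/def2-SVP in the gas phase. A sceptic asks whether a second method gives the same height on the same geometry, and that single-point evaluation yields a 19.0 kcal/mol barrier in electronic energy above the complex of the two partners at ωB97M-V/def2-TZVP//B3LYP-D3(BJ)/def2-SVP in the gas phase.

What of the two new bonds beyond the top? For the carbon-carbon bond, C5-C3 reaches half of its change at 47% of the stretch of the path in which the bonds change. For the oxygen-carbon bond, O8-C7 reaches half of its change at 54% of that stretch.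

What remains is the product end, where the same two distances and the energy are to be read once more: at 98% of the stretch of the path in which the bonds change the electronic energy at B3LYP-D3(BJ)/def2-SVP in the gas phase is 31.1 kcal/mol below the complex of the two partners, with C5-C3 at 1.61 Å (bond order 0.93), O8-C7 at 1.62 Å (0.84).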